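Start with the ring of six atoms in which the bonds change, and read it off the reaction as drawn: `c1cc([C:2]#[C:1][CH2:8][B:6]2OCCO2)co1.FC(F)(F)[CH:5]=[O:7]>>FC(F)(F)[C@@H:5]([C:2](c1ccoc1)=[C:1]=[CH2:8])[O:7][B:6]1OCCO1`. Walk round it with me: C2, C1, C8, B6, O7, C5, and back to C2. The step drawn here, read from left to right, is a propargylboration of an aldehyde, in which the far end of the triple bond takes the carbonyl carbon over a ring of six. Partner A is `[C:1](#[C:2]c1ccoc1)[CH2:8][B:6]1OCCO1`, which bears C1, C2, B6 and C8, and partner B is `[O:7]=[CH:5]C(F)(F)F`, which bears C5 and O7.

What has to happen on that ring? C2-C5 forms and B6-O7 forms, while C8-B6 breaks. So two bonds form and one breaks. Look at what the drawing asks of the rest of the ring as well: the triple bond C2-C1 becomes a double bond, C1-C8 rises to a double bond, and O7-C5 drops to a single bond.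

What sits on these atoms? C2 carries the furan ring, C5 carries the trifluoromethyl group and one hydrogen, and B6 is held in a ring of its own through two oxygens. C8 is a methylene carbon at the start and at the end.

That leaves you with some open questions. Which pairing of frontier orbitals lies closer? How long are the reacting bonds at the transition state, and how far has each one come? How high is the climb, and where does it end?

Take the orbitals. The gap from the HOMO of partner A to the LUMO of partner B at B3LYP-D3(BJ)/def2-SVP, 3.7 eV, is smaller than the gap from the HOMO of partner B to the LUMO of partner A at B3LYP-D3(BJ)/def2-SVP, 8.1 eV.

Now the geometry. On the reactant side you start from C8-B6 at 1.58 Å at the reactant end of the path. The optimised structure of the transition state has C2-C5 at 2.26 Å and B6-O7 at 1.60 Å and C8-B6 at 1.72 Å at the transition state. On the product side you find C2-C5 at 1.53 Å at the product end of the path and B6-O7 at 1.36 Å.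

How far has each bond come? You need one note on terms here: the charges are IAO charges and the bond orders are of Wiberg's kind, in the IAO basis, at B3LYP-D3(BJ)/def2-SVP. B6-O7 has covered 58% of the way to its product bond order at the transition state, while C2-C5 has covered 27% of the way to its product bond order. For the bond being broken, C8-B6 has covered 26% of the way to its product bond order. In terms of plain bond orders, the bond order of B6-O7 at the transition state, 0.63, is larger than that of C2-C5, 0.26.

Of B6-O7 and C8-B6, which changes first? Along the path B6-O7 changes before C8-B6.

And where does the whole structure lie between reactant and product? The transition state is early, and the three forming and breaking bonds have made 37% of their change in bond order on average at the transition state. How many stages does the path have? The path runs in one stage, with a synchronicity of 0.71 at the transition state.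

Now you are ready for the energies. For these, the setting, unless another is named: electronic energy, ωB97M-V/def2-TZVP//B3LYP-D3(BJ)/def2-SVP, the gas phase, with a barrier measured from the complex of the two partners. How high is the climb? The calculation gives a barrier that comes to 17.4 kcal/mol above the complex of the two partners, in electronic energy at ωB97M-V/def2-TZVP//B3LYP-D3(BJ)/def2-SVP in the gas phase. And where does the step end? It ends with a reaction energy of -33.8 kcal/mol between the minima at the two ends of the path, in electronic energy at ωB97M-V/def2-TZVP//B3LYP-D3(BJ)/def2-SVP in the gas phase.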